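Look at what sits around the reacting atoms. One partner is the nitrile oxide `[CH:2]#[N+:6][O-:8]`: C2 carries a single hydrogen and a triple bond to N6, N6 bears a formal positive charge, and O8 bears a formal negative charge. The other partner is `CO[C:3]1=[CH:7]CCCC1=O`, a six-membered ring whose ring double bond is C3-C7. What hangs on those two carbons? C3 carries a methoxy group, is bonded to the ketone carbon of the ring and has no hydrogen. C7 carries one hydrogen and is bonded to a methylene group of the ring.

How can these two molecules join? The dipole has two ends, C2 and O8, and the double bond has two carbons, which leaves two ways to pair them. On path 1, C2-C3 forms and O8-C7 forms, as in `[CH:2]#[N+:6][O-:8].CO[C:3]1=[CH:7]CCCC1=O>>CO[C@:3]12C(=O)CCC[C@H:7]1[O:8][N:6]=[CH:2]2`. On path 2, C2-C7 forms and O8-C3 forms, as in `[CH:2]#[N+:6][O-:8].CO[C:3]1=[CH:7]CCCC1=O>>CO[C@:3]12C(=O)CCC[C@H:7]1[CH:2]=[N:6][O:8]2`. On either path C3-C7 drops to a single bond, C2-N6 drops to a double bond, and the reacting atoms form a ring of five atoms at the transition state. In the product of path 1 that ring runs C2, N6, O8, C7, C3; in the product of path 2 it runs C2, N6, O8, C3, C7. C3 ends up with two oxygens on path 2 and with one on path 1.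

What might you guess from the drawings alone? The forecaster reasoned that the methoxy group would polarize the alkene and place electron density on C7. The forecaster judged that C2 would act as the electrophilic end of the dipole and O8 as its nucleophilic end. Pairing C2 with C7 should then give the stronger orbital match. The forecaster argued that the small oxygen end would bond comfortably to C3. A new carbon-carbon bond at C3 should press the carbon end of the dipole against the methoxy group and the ketone. The forecaster expected that path 2 would have the lower barrier, and it guessed how wide the gap would be.

Unless something else is named, an energy here is an electronic energy at ωB97M-V/def2-TZVP on geometries from B3LYP-D3(BJ)/def2-SVP in the gas phase, and a barrier is counted from the separated molecules. The blind forecast that path 2 would have the lower barrier holds: the barrier in electronic energy above the separated molecules at ωB97M-V/def2-TZVP//B3LYP-D3(BJ)/def2-SVP in the gas phase on path 2, 12.2 kcal/mol, is lower than that on path 1, 17.3 kcal/mol. As for the size of the gap, the blind forecast of 2.5 kcal/mol for the gap by which path 2 would lie below the other, both barriers taken in electronic energy above the separated molecules at ωB97M-V/def2-TZVP//B3LYP-D3(BJ)/def2-SVP in the gas phase, came out 2.6 kcal/mol too small. Set the two barriers side by side and you find that the barrier in electronic energy above the separated molecules at ωB97M-V/def2-TZVP//B3LYP-D3(BJ)/def2-SVP in the gas phase of path 1 lies 5.1 kcal/mol above that of path 2. Path 2 is favoured over path 1, of the paths computed.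

What do the two saddle points look like? The bond orders are of Wiberg's kind, in the IAO basis and the charges are IAO charges, at B3LYP-D3(BJ)/def2-SVP. The transition state is early in both paths. Now take the forming bonds, one path at a time. The two forming bonds have made 32% of their change in bond order on average at the transition state of path 1, and the same structure has a synchronicity of 0.92 at the transition state of path 1. The two forming bonds have made 20% of their change in bond order on average at the transition state of path 2, and that structure has a synchronicity of 0.55 at the transition state of path 2. How are the two forming bonds shared out on that second path? At the transition state of path 2, O8-C3 is less advanced than C2-C7.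

Next come the charges, and you can start with what the paths share. The two paths are about the same in the charge on C2 and the charge on O8, all at the transition state. Look then at the two alkene carbons, which carry 0.13 e on C3 at the transition state of path 1 and -0.12 e on C7. On the other path they carry 0.17 e on C3 at the transition state of path 2 and -0.16 e on C7.

What of the products? The reaction energy in electronic energy between the separate, relaxed molecules of the two sides at ωB97M-V/def2-TZVP//B3LYP-D3(BJ)/def2-SVP in the gas phase on path 1, -41.4 kcal/mol, is higher than that on path 2, -49.2 kcal/mol. A second pair of barriers belongs here as well: the barrier in electronic energy above the separated molecules at B3LYP-D3(BJ)/def2-SVP in the gas phase on path 2, 5.3 kcal/mol, is lower than that on path 1, 13.2 kcal/mol.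

Does the mean share of bond-order change made by the forming bonds go along with the barrier here?

In this pair the lower barrier in electronic energy above the separated molecules at ωB97M-V/def2-TZVP//B3LYP-D3(BJ)/def2-SVP in the gas phase goes with the smaller mean share of their change in bond order that the two forming bonds have made at the transition state.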